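Student: In the step `CCOC(=O)[C:8]1=[CH:10][C@@H:9]2[C:11](C(F)(F)F)=[CH:4][C@H:7]1[C:3](=O)[O:2]2>>O=[C:3]=[O:2].CCOC(=O)[c:8]1[cH:7][cH:4][c:11](C(F)(F)F)[cH:9][cH:10]1`, what changes, atom by atom, between the two sides?

Tutor: Begin with the reactant, `CCOC(=O)[C:8]1=[CH:10][C@@H:9]2[C:11](C(F)(F)F)=[CH:4][C@H:7]1[C:3](=O)[O:2]2`, and look at what sits on and next to the reacting atoms. C7 carries one hydrogen and is bonded to C3, the carbonyl carbon of a lactone bridge; its neighbour C8 carries the ethyl ester group. C9 also carries one hydrogen and is bonded to O2, the ring oxygen of that bridge; its neighbour C11 carries the trifluoromethyl group.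

The step drawn here, read from left to right, is a retro-Diels-Alder loss of carbon dioxide from the bicyclic adduct of a 2-pyrone and an alkyne.

The reactant holds a six-membered carbon ring of C7, C8, C10, C9, C11 and C4, and the bridge of C3 and O2 links C7 to C9. Two bonds break: C7-C3 and C9-O2. No bond forms between atoms that are apart in the reactant. The product side has two molecules. One is carbon dioxide, `O=[C:3]=[O:2]`, made up of C3, O2 and the carbonyl oxygen on C3; in it, O2-C3 rises to a double bond. The other is `CCOC(=O)[c:8]1[cH:7][cH:4][c:11](C(F)(F)F)[cH:9][cH:10]1`, an ethyl benzoate with the trifluoromethyl group para to the ester group. The carbon ring of the reactant is now a benzene ring: C4-C11 and C8-C10, drawn double in the reactant, are ring bonds of that benzene ring, and so are C7-C4, C7-C8, C11-C9 and C9-C10, drawn single in the reactant.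

One set of geometries, optimised at B3LYP-D3(BJ)/def2-SVP, serves both levels; electronic energies in the gas phase are used throughout; a reaction energy is the difference between the separate, relaxed molecules of the two sides. The reaction energy of this step is -48.1 kcal/mol at M06-2X/def2-TZVP, -45.1 kcal/mol at ωB97M-V/def2-TZVP, a shift of +3.0 kcal/mol. For this class (367 counted steps), the median shift is +2.7 kcal/mol and eight of ten fall between +2.4 kcal/mol and +3.2 kcal/mol; this step is among those counted and lies inside that span. For a further step in this class, add 2.7 kcal/mol to the value at M06-2X/def2-TZVP, and the result estimates its reaction energy at ωB97M-V/def2-TZVP, usually to within 0.5 kcal/mol, as far as that span reaches from the median; the margin tells how well the one level can stand in for the other in this class, not how accurate either is. On this step: -48.1 kcal/mol plus 2.7 kcal/mol gives -45.4 kcal/mol; the calculation at ωB97M-V/def2-TZVP has -45.1 kcal/mol; the difference, 0.3 kcal/mol, is inside the margin.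

How often such an estimate holds was counted on some computed cases of the class; for further cases it may hold less often.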